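`C/[C:5](=[N:4]/[C-:9]=[NH2+])[C:1]1(O)C[NH:2]1`

Let us put the bond changes on the board. N2-C9 forms and N2-C1 breaks. Those are the two events as drawn, and everything else is bookkeeping around them.

Here is the reactant with its labels, `C/[C:5](=[N:4]/[C-:9]=[NH2+])[C:1]1(O)C[NH:2]1`, and here is what we are heading for, `C[C:5]1=[C:1](O)C[NH:2][C:9](N)=[N:4]1`. In the reactant, N2 sits in a three-membered ring with C1 and a methylene carbon. C1 also carries the hydroxyl group and is joined to C5. C5 bears the methyl group and is drawn with a double bond to N4, and N4 is joined to C9, the carbon drawn with the negative charge next to the positively charged nitrogen. In the product, N2 has left C1 and is attached to C9, so the small ring is gone and a six-membered ring stands in its place, running through N2, C9, N4, C5, C1 and the methylene carbon. The double bond is drawn at another place as well. C1-C5 and N4-C9 rise to double bonds, and C5-N4 drops to a single bond, as does the bond from C9 to the NH2 nitrogen. The reacting atoms N2, C9, N4, C5 and C1 make a ring of five at the transition state.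

What do we want to know? Do the two events at N2 happen in one go, or one after the other? Where along the way does the transition state lie? How high is the climb? And where do the atoms stand at either end of the stretch in which the bonds change?

Two conventions for us all: the bond orders are of Wiberg's kind, in the IAO basis and the charges are IAO charges. And for the energies, barriers are counted from the minimum at the reactant end of the path; unless something else is named they are given in electronic energy, in the gas phase, at B3LYP-D3(BJ)/def2-SVP.

We start at the reactant end and look at the gap between N2 and C9, and at the ring bond from N2 to C1. The calculation gives that at 3% of the stretch of the path in which the bonds change the electronic energy at B3LYP-D3(BJ)/def2-SVP in the gas phase is 7.7 kcal/mol above the minimum at the reactant end of the path, with N2-C9 at 2.33 Å (bond order 0.12), N2-C1 at 1.46 Å (0.94).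

Next we ask for the sequence of the two events at N2. According to the calculation, along the path N2-C9 changes before N2-C1. To place each of them on the path, we note that N2-C9 is half changed at 32% of the stretch of the path in which the bonds change, while N2-C1 is half changed at 64% of that stretch.

Now the top of the hill. Where is it? In the calculation the transition state lies at 33% of that stretch. At that spot we compare the two bonds at N2, and at the transition state, N2-C1 is less advanced than N2-C9.

How high is it? The calculation gives a barrier of 18.2 kcal/mol in electronic energy above the minimum at the reactant end of the path at B3LYP-D3(BJ)/def2-SVP in the gas phase. On the same geometries, a second method gives a barrier of 18.7 kcal/mol in electronic energy above the minimum at the reactant end of the path at ωB97M-V/def2-TZVP//B3LYP-D3(BJ)/def2-SVP in the gas phase.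

Is there a resting place anywhere between the two events at N2? The calculation says that the path runs in one stage.

What remains is the product end, where we look once again at the same two distances from N2 and at the energy. The calculation gives that at 100% of the stretch of the path in which the bonds change the electronic energy at B3LYP-D3(BJ)/def2-SVP in the gas phase is -26.9 kcal/mol above the minimum at the reactant end of the path, with N2-C9 at 1.39 Å (bond order 1.13), N2-C1 at 2.20 Å (0.08).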